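The drawing comes first: `c1ccc([C:4]#[N+:6][S-:9])cc1.N#Cc1cccc([C:8]#[CH:7])c1>>N#Cc1cccc(-[c:8]2[s:9][n:6][c:4](-c3ccccc3)[cH:7]2)c1`. I take the left side apart. One molecule is `[S-:9][N+:6]#[C:4]c1ccccc1`. C4 bears a phenyl ring and a triple bond to N6. S9 sits on N6 at the end of the chain, with a formal minus charge, and N6 has the formal plus. The other molecule is `[CH:7]#[C:8]c1cccc(C#N)c1`. C7 is the terminal alkyne carbon and bears a hydrogen. C8 bears the benzene ring with the cyano group.

As drawn, from left to right, this step is a 1,3-dipolar cycloaddition of a nitrile sulfide to an alkyne.

I commit to the bonds. C4-C7 forms, and S9-C8 forms. The product is `N#Cc1cccc(-c2cc(-c3ccccc3)ns2)c1`. It holds a five-membered ring.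

Now, what should the climb look like? The forecaster reasoned that a weak, long nitrogen-sulfur bond would make this dipole reactive. It reasoned that the cyano group should lower the alkyne's empty orbital and trim the barrier. The forecaster judged the alkyne a weak partner, so it expected a real barrier all the same. And the energy of the whole step? The forecaster reasoned that a triple bond and the dipole's cumulated bonding would be traded for two sigma bonds and an aromatic ring. It expected a strong release of energy from that trade.

Before any energy, I fix my terms: unless something else is named, an energy here is an electronic energy at ωB97M-V/def2-TZVP on geometries from B3LYP-D3(BJ)/def2-SVP in the gas phase and a barrier is counted from the separated molecules. The saddle point sits at a barrier of 11.0 kcal/mol in electronic energy above the separated molecules at ωB97M-V/def2-TZVP//B3LYP-D3(BJ)/def2-SVP in the gas phase. The blind forecast of 13.0 kcal/mol for the barrier in electronic energy above the separated molecules at ωB97M-V/def2-TZVP//B3LYP-D3(BJ)/def2-SVP in the gas phase was 2.0 kcal/mol too high, which counts as a hit.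

Next I change the kind of energy. Zero-point energy is the vibrational energy that a molecule keeps even in its lowest state. Adding it, I get a barrier of 11.2 kcal/mol in electronic energy with zero-point energy above the separated molecules at ωB97M-V/def2-TZVP//B3LYP-D3(BJ)/def2-SVP in the gas phase. The barrier, counted from the separated molecules, moves by 0.2 kcal/mol when electronic energy with zero-point energy takes the place of electronic energy at B3LYP-D3(BJ)/def2-SVP in the gas phase: the two values count as about the same. Enthalpy gives a barrier of 11.2 kcal/mol in enthalpy above the separated molecules at ωB97M-V/def2-TZVP//B3LYP-D3(BJ)/def2-SVP in the gas phase. Then I write down a barrier of 22.3 kcal/mol in free energy (harmonic, 1 atm) above the separated molecules at ωB97M-V/def2-TZVP//B3LYP-D3(BJ)/def2-SVP in the gas phase. The barrier, counted from the separated molecules, rises by 11.3 kcal/mol when free energy (harmonic, 1 atm) takes the place of electronic energy at B3LYP-D3(BJ)/def2-SVP in the gas phase. The low modes are my next stop, and there I find a barrier of 24.3 kcal/mol in free energy (low modes after Grimme, 1 atm) above the separated molecules at ωB97M-V/def2-TZVP//B3LYP-D3(BJ)/def2-SVP in the gas phase. Changing the standard state, I note a barrier of 20.4 kcal/mol in free energy (harmonic, 1 M) above the separated molecules at ωB97M-V/def2-TZVP//B3LYP-D3(BJ)/def2-SVP in the gas phase. With both treatments in place, I arrive at a barrier of 22.4 kcal/mol in free energy (low modes after Grimme, 1 M) above the separated molecules at ωB97M-V/def2-TZVP//B3LYP-D3(BJ)/def2-SVP in the gas phase.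

Now I hold the structures still and change the method. Keeping the structures of the saddle point and of the minima on both sides as B3LYP-D3(BJ)/def2-SVP gave them, the barrier in electronic energy above the separated molecules in the gas phase is 6.1 kcal/mol at B3LYP-D3(BJ)/def2-SVP, 12.4 kcal/mol at ωB97X-D/6-311+G(d,p), 10.4 kcal/mol at ωB97X-D/def2-SVP, 12.8 kcal/mol at ωB97X-D/def2-TZVP and 11.0 kcal/mol at ωB97M-V/def2-TZVP. I set each method against the one that built the geometries. With B3LYP-D3(BJ)/def2-SVP as the reference, ωB97X-D/def2-SVP//B3LYP-D3(BJ)/def2-SVP gives a barrier, counted from the separated molecules, that is 4.3 kcal/mol higher, in electronic energy in the gas phase. With B3LYP-D3(BJ)/def2-SVP as the reference, ωB97X-D/6-311+G(d,p)//B3LYP-D3(BJ)/def2-SVP gives a barrier, counted from the separated molecules, that is 6.3 kcal/mol higher, in electronic energy in the gas phase. With B3LYP-D3(BJ)/def2-SVP as the reference, ωB97X-D/def2-TZVP//B3LYP-D3(BJ)/def2-SVP gives a barrier, counted from the separated molecules, that is 6.7 kcal/mol higher, in electronic energy in the gas phase.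

That leaves the far end of the path. I get a reaction energy of -76.2 kcal/mol in electronic energy between the minima at the two ends of the path at ωB97M-V/def2-TZVP//B3LYP-D3(BJ)/def2-SVP in the gas phase. I note a reaction energy of -68.3 kcal/mol in electronic energy between the minima at the two ends of the path at B3LYP-D3(BJ)/def2-SVP in the gas phase. I also find a reaction energy of -86.1 kcal/mol in electronic energy between the separate, relaxed molecules of the two sides at ωB97M-V/def2-TZVP//B3LYP-D3(BJ)/def2-SVP in the gas phase. The blind forecast of -66.0 kcal/mol for the reaction energy in electronic energy between the separate, relaxed molecules of the two sides at ωB97M-V/def2-TZVP//B3LYP-D3(BJ)/def2-SVP in the gas phase was 20.1 kcal/mol too high.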